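The forecaster could see the drawn structures, the list of bonds that change, and the method to be used; it could see no energy, no distance and no bond order. The starting material is `CO[C@H:5]1[CH2:6][CH2:3][C@H:9]1C`, a four-membered carbon ring. C5 carries the methoxy group and C9, its neighbour in the ring, carries the methyl group. C6 and C3 are the two methylene carbons. The ring comes apart into `[CH2:6]=[CH:5]OC` and `[CH2:3]=[CH:9]C`. For that, C5-C9 breaks and C6-C3 breaks. C5-C6 rises to a double bond, and C3-C9 rises to a double bond.

The forecaster reasoned that an even cleavage of both ring bonds would be electronically disfavoured. It expected one bond to do the stretching at the transition state while the other would only start to loosen. The forecaster argued that C5-C9 should be the stretched one, since the developing radical or partial-charge character would sit on the two substituted carbons. In the forecaster's view the methoxy oxygen would support C5 and the methyl group would support C9. The forecaster thought that C6-C3 would get no such help, so it should stay close to its ordinary length. For the barrier, the forecaster reasoned that opening the small ring and the help from the methoxy group should bring the cost below that of the unsubstituted parent. It still expected a demanding climb, since the second bond would contribute only once the price of one carbon-carbon single bond was paid. With one bond gone and the other intact, the forecaster judged that the transition state would be neither toward the reactant side nor toward the product side.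

Now to the geometry. In the ring as it starts out, the optimised structure has a C5-C9 distance of 1.56 Å at the reactant end of the path and a C6-C3 distance of 1.55 Å. At the saddle point, where the reacting atoms form a ring of four atoms, the substituted bond shows a C5-C9 distance of 2.18 Å at the transition state. The forecast of 2.25 Å for C5-C9 was 0.07 Å too long, which counts as a hit. The methylene bond comes next, with a C6-C3 distance of 2.17 Å. On this distance, the forecast of 1.72 Å for C6-C3 was 0.45 Å too short.

How far have the bonds come by then? A word on the bookkeeping: the charges are IAO charges and the bond orders are of Wiberg's kind, in the IAO basis, at B3LYP-D3(BJ)/def2-SVP. By that count C5-C9 stands at 69% of its change in bond order at the transition state, and C6-C3 stands at 65% of its change in bond order. Over the pair, the two breaking bonds have made 67% of their change in bond order on average. As to where the saddle point lies along the way, the blind forecast that the transition state would be central does not hold: the saddle point is late.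

That leaves the height of the climb. For the energies, barriers are counted from the minimum at the reactant end of the path; unless something else is named they are given in electronic energy, in the gas phase, at ωB97M-V/def2-TZVP//B3LYP-D3(BJ)/def2-SVP. The calculation finds a barrier in electronic energy above the minimum at the reactant end of the path at ωB97M-V/def2-TZVP//B3LYP-D3(BJ)/def2-SVP in the gas phase that comes to 93.6 kcal/mol. Regarding that figure, the blind forecast of 58.0 kcal/mol for the barrier in electronic energy above the minimum at the reactant end of the path at ωB97M-V/def2-TZVP//B3LYP-D3(BJ)/def2-SVP in the gas phase was 35.6 kcal/mol too low.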